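Start with what the forecaster could see, and what it could not. It had the structures in front of it, the bonds that change, the level and the medium; it had no number of the calculation. You are in the same seat for the moment, so look at the same drawing: `c1ccc([N+:3](=[CH2:4])[O-:1])cc1.C/[CH:5]=[CH:8]\[N+](=O)[O-]>>C[C@H:5]1[CH2:4][N:3](c2ccccc2)[O:1][C@H:8]1[N+](=O)[O-]`.

The step drawn here, read from left to right, is a 1,3-dipolar cycloaddition of a nitrone to an alkene.

Partner A is `[CH2:4]=[N+:3]([O-:1])c1ccccc1`, which bears O1, N3 and C4, and partner B is `C/[CH:5]=[CH:8]\[N+](=O)[O-]`, which bears C5 and C8.

Read the drawing with me. Two new bonds form, C4-C5 and O1-C8, and the ring that closes has five atoms: O1, N3, C4, C5 and C8. N3 carries a phenyl ring, C8 carries the nitro group and C5 carries a methyl group. C4-N3 drops to a single bond, and so does C5-C8. That is all the drawing tells you. So what can a mind make of it with no computer at hand?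

The forecaster reasoned that the nitro group would pull electron density out of C5 and C8. It reasoned that the filled orbital of partner A would feed the empty orbital of partner B. The largest lobe of that empty orbital was thought to sit on C5. The forecaster expected C4-C5 to carry the main interaction and to be relatively short, and it expected O1-C8 to stay long. The methyl group on C5 should add a little to the barrier. The forecaster concluded that the long second bond would put the transition state early on the path. It judged that a figure for the barrier and a length for each forming bond could be named from this.

Now open the calculation, and take the geometry ahead of any energy. Where do the two forming bonds stand at the saddle point? The optimised structure has C4-C5 at 2.08 Å at the transition state. The forecast of 2.15 Å for C4-C5 turned out 0.07 Å too long, which counts as a hit. The other forming bond comes in with O1-C8 at 2.28 Å. The forecast of 2.55 Å for O1-C8 turned out 0.27 Å too long. For scale, the finished ring has C4-C5 at 1.54 Å at the product end of the path and O1-C8 at 1.39 Å.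

Lengths are one measure, and electrons give you another. Here is the convention for what comes next: charges are IAO charges and bond orders are Wiberg bond orders in the IAO basis, at B3LYP-D3(BJ)/def2-SVP. The saddle point carries C4-C5 with a bond order of 0.43 at the transition state and O1-C8 with a bond order of 0.25. What about the bonds already in place? They stand at C4-N3 with a bond order of 1.31, C5-C8 with a bond order of 1.45 and N3-O1 with a bond order of 1.27. How far along the path does that put the new bonds? C4-C5 stands at 44% of its change in bond order, and O1-C8 stands at 23% of its change in bond order. On average the two forming bonds stand at 34% of their change in bond order.

The blind forecast that the transition state would be early holds: this is an early transition state.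

As for the sequence, along the path C4-C5 changes before O1-C8, and along the path the bonds change in one stage. The calculation expresses the balance of the two new bonds as a synchronicity of 0.70 at the transition state.

How does the charge move meanwhile? Take the oxygen terminus, and compare a charge of -0.51 e on O1 at the reactant end of the path with a charge of -0.41 e on O1 at the transition state. At the carbon terminus, set a charge of -0.26 e on C4 at the reactant end of the path beside a charge of -0.19 e on C4 at the transition state. Between the molecules, partner A has given up 0.09 e of charge at the transition state, and partner B has taken up 0.09 e of charge at the transition state.

Now you can turn to energy, and you need the ground rules for that: unless something else is named, barriers are counted from the separated molecules and given in electronic energy, in the gas phase, at B3LYP-D3(BJ)/def2-TZVP//B3LYP-D3(BJ)/def2-SVP. Start with the frontier orbitals of the two molecules. Here the gap from the HOMO of partner B to the LUMO of partner A at B3LYP-D3(BJ)/def2-SVP, 6.4 eV, is larger than the gap from the HOMO of partner A to the LUMO of partner B at B3LYP-D3(BJ)/def2-SVP, 3.7 eV.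

What does each partner pay to reach its shape at the saddle point? In the calculation, the electronic distortion energy of partner A at B3LYP-D3(BJ)/def2-SVP in the gas phase, 9.8 kcal/mol, and that of partner B, 10.5 kcal/mol, are about the same. What comes back for that price? Once bent into shape, the partners meet with an electronic interaction energy of -19.7 kcal/mol between the two distorted partners at the transition state at B3LYP-D3(BJ)/def2-SVP in the gas phase.

Look next at the two ends of the step, where the computed balance is a reaction energy of -31.1 kcal/mol at B3LYP-D3(BJ)/def2-TZVP//B3LYP-D3(BJ)/def2-SVP in the gas phase, in electronic energy, between the separate, relaxed molecules of the two sides.

That leaves one question: how high is the climb? The way to the ring leads over a barrier of 5.7 kcal/mol at B3LYP-D3(BJ)/def2-TZVP//B3LYP-D3(BJ)/def2-SVP in the gas phase, in electronic energy, above the separated molecules. The blind forecast of 12.0 kcal/mol for the barrier in electronic energy above the separated molecules at B3LYP-D3(BJ)/def2-TZVP//B3LYP-D3(BJ)/def2-SVP in the gas phase turned out 6.3 kcal/mol too high. With the geometries unchanged, a better level, ωB97M-V/def2-TZVP, gives this step a reaction energy of -42.2 kcal/mol.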